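What the forecaster had to work with was a pair of drawings and a list of the bonds that change; no geometry, energy or bond order of the saddle point was available to it. The reactant is `C[C:9](C)=[N:6][C:3](C)(C)[C:8](N)=O`. The product is `C[C:9](C)=[N+:6]([C:8](N)=O)[C-:3](C)C`. In the reactant, C3 carries two methyl groups, the carbamoyl carbon C8 and the nitrogen N6, which is doubly bonded to C9. In the product, the carbamoyl group stands on N6, which is drawn with a positive formal charge, and C3 is drawn with a negative one. Between the two drawings C8-N6 forms and C3-C8 breaks, and C3, N6 and C8 make up a ring of three atoms at the transition state.

The forecaster reasoned that the negative charge on C3 would be spread toward C9 through the nitrogen, but that the two methyl groups on C3 should work against a carbanion there. It reasoned that the product should therefore stand well above the reactant. The forecaster pictured C8 bridging C3 and N6 in a three-membered arrangement. It thought the imine nitrogen would be a reluctant nucleophile toward a carbamoyl carbon that has its own amino group. The forecaster concluded that the barrier would be high and would exceed the energy of the product by a comfortable margin. The forecaster inferred a late transition state from the strongly uphill character that it assumed. It expected the carbon-carbon bond to be largely broken there and the new carbon-nitrogen bond to be close to its final length.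

Now the geometry. The calculation gives lengths of 1.50 Å for C8-N6 and 1.90 Å for C3-C8 at the transition state. A word on definitions is needed for what comes next: bond orders are Wiberg bond orders in the IAO basis and charges are IAO charges, at B3LYP-D3(BJ)/def2-SVP on the data set's geometries. At the saddle point the calculation gives a C8-N6 bond order of 0.78 at the transition state and a C3-C8 bond order of 0.42, and beside them a C9-N6 bond order of 1.55. On how far each bond has changed: C8-N6 has made 89% of its change in bond order, and C3-C8 has made 53% of its change in bond order. On the comparison of the two, at the transition state, C3-C8 is less advanced than C8-N6. For the pair as a whole, the two forming and breaking bonds have made 71% of their change in bond order on average at the transition state. The charges that the calculation gives are -0.02 e on C3, 0.46 e on C8 and -0.08 e on N6.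

The energies need their convention: energies are given in electronic energy at B3LYP-D3/TZVP in the gas phase, unless something else is named, and a barrier is counted from the reactant as the data set optimised it on its own. Bond orders and charges are ours, at B3LYP-D3(BJ)/def2-SVP on the geometries of the RGD1 data set; the energies are that set's own, at B3LYP-D3/TZVP; the set assigned the saddle point to this reaction with a trained classifier, and it reports no path followed from it at a DFT level. For the forward step the calculation gives a barrier in electronic energy at B3LYP-D3/TZVP in the gas phase (above the reactant as the data set optimised it on its own) that comes to 60.0 kcal/mol. Between the two sides it gives a reaction energy of 42.5 kcal/mol in electronic energy at B3LYP-D3/TZVP in the gas phase (between the molecules of the two sides, each as the data set optimised it on its own). For the back reaction it gives a 17.5 kcal/mol reverse barrier in electronic energy at B3LYP-D3/TZVP in the gas phase (above the product as the data set optimised it on its own).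

The verdicts can be taken item by item. On the barrier, the blind forecast of 58.0 kcal/mol for the barrier in electronic energy at B3LYP-D3/TZVP in the gas phase (above the reactant as the data set optimised it on its own) was 2.0 kcal/mol too low, which counts as a hit. On the position of the transition state, the blind forecast that the transition state would be late holds: the saddle point is late. On the forming bond, the blind forecast of 1.75 Å for C8-N6 at the transition state was 0.25 Å too long. On the breaking bond, the forecast of 2.00 Å for C3-C8 was 0.10 Å too long, which counts as a hit.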